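Bonds to break, read off `N#C[C:4]1=[C:9](C#N)[C@@:6]2(C3OCCO3)[CH:3]=[CH:11][C@@H:1]1[CH2:10][CH2:8]2>>N#C[c:4]1[c:9](C#N)[c:6](C2OCCO2)[cH:3][cH:11][cH:1]1.[CH2:10]=[CH2:8]`: C6-C8 and C1-C10; no pair of atoms that starts out unbonded ends up bonded. The step drawn here, read from left to right, is a retro-Diels-Alder loss of an alkene from a bicyclooctadiene to an arene.

Reactant first, for my own later reference: `N#C[C:4]1=[C:9](C#N)[C@@:6]2(C3OCCO3)[CH:3]=[CH:11][C@@H:1]1[CH2:10][CH2:8]2` is bicyclic, with C1 and C6 as its bridgeheads. Three two-carbon bridges join them. One runs C1, C4, C9, C6, with a double bond between C4 and C9. One runs C1, C11, C3, C6, with a double bond between C11 and C3. The third runs C1, C10, C8, C6 and is saturated, two methylene groups in a row.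

Substituents, as drawn: C1 carries a hydrogen. C6 carries no hydrogen; its fourth partner is a dioxolane ring, attached through the carbon between the two ring oxygens. C4 and C9 each carry a cyano group, and C3 and C11 each carry a hydrogen.

The product side has two molecules. `N#Cc1cccc(C2OCCO2)c1C#N` is a benzene ring with cyano groups on two adjacent carbons and the dioxolane ring on the carbon next to them, plus three ring hydrogens. `[CH2:10]=[CH2:8]` is ethene, made of C10 and C8.

Bond by bond: C6-C8 and C1-C10 are lost, and C10-C8 rises to a double bond. C6-C9, C6-C3, C4-C1 and C1-C11 are single in the reactant and gain double-bond character in the benzene ring. C9-C4 and C11-C3 are drawn double in the reactant and are ring bonds of the benzene ring in the product.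

One set of geometries, optimised at B3LYP-D3(BJ)/def2-SVP, serves both levels; the comparison is of electronic energies in the gas phase; a reaction energy is the difference between the separate, relaxed molecules of the two sides. For this step the calculation gives a reaction energy of 5.3 kcal/mol at M06-2X/def2-TZVP and of 8.3 kcal/mol at ωB97M-V/def2-TZVP: the reaction energy shifts by +3.0 kcal/mol. In this class, with 149 steps counted, the shift has a median of +3.3 kcal/mol, eight of ten from +2.9 kcal/mol to +3.8 kcal/mol; this step is among those counted and lies inside that span. On a further step of the class, its reaction energy at M06-2X/def2-TZVP plus 3.3 kcal/mol stands for the one at ωB97M-V/def2-TZVP; 0.5 kcal/mol is the margin, that span's farthest reach from its median; such a margin covers the move from one level to the other and says nothing of the error left at the second. Worked on this step, 5.3 kcal/mol plus 3.3 kcal/mol makes 8.6 kcal/mol; at ωB97M-V/def2-TZVP the calculation gives 8.3 kcal/mol; the two values lie 0.3 kcal/mol apart, inside the margin.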